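I look at what is drawn. One molecule is `c1ccc([N-:7][N+:1]#[CH:5])cc1`. C5 carries a single hydrogen and no other group. N1 stands between C5 and N7 and bears the formal plus charge. N7 bears the formal minus charge and the phenyl group. The other molecule is `O=C[CH:3]=[CH2:9]`. C9 is a bare methylene end. C3 carries the formyl group, and C3 is double-bonded to C9.

So the ends that can react are C5 and N7 on one side, C3 and C9 on the other. Each end of the one molecule can meet either end of the other. I count two ways to pair them, and I write both down.

One way joins C5 to C3 and N7 to C9. Its name is the substituted carbon at carbon path: `c1ccc([N-:7][N+:1]#[CH:5])cc1.O=C[CH:3]=[CH2:9]>>O=C[C@H:3]1[CH:5]=[N:1][N:7](c2ccccc2)[CH2:9]1`. C5-C3 forms and N7-C9 forms. In the product the formyl-bearing carbon is bonded to C5 and to C9, and the methylene carbon is bonded to N7.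

The other way joins C5 to C9 and N7 to C3. Its name is the substituted carbon at nitrogen path: `c1ccc([N-:7][N+:1]#[CH:5])cc1.O=C[CH:3]=[CH2:9]>>O=C[C@H:3]1[N:7](c2ccccc2)[N:1]=[CH:5][CH2:9]1`. C5-C9 forms and N7-C3 forms. In the product the formyl-bearing carbon is bonded to N7 and to C9.

Both products hold a ring of five atoms, and the same five labelled atoms make it up. In both, C5-N1 is a double bond as drawn. What differs is one neighbour of the formyl-bearing carbon: C5 in the one ring, N7 in the other.

Which pairing should have the lower barrier? From the structures the forecaster reasoned that the filled orbital of the dipole and the empty orbital of the alkene would govern the pairing. In the forecaster's view C5 would be the more nucleophilic end of the dipole. The forecaster thought that the empty orbital would sit mostly on C9. It reasoned that C3 would be less electrophilic and would be an awkward target for C5. The forecaster judged that the best match would join C5 to C9 and N7 to C3. The forecaster expected that the substituted carbon at nitrogen path would have the lower barrier.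

Unless something else is named, barriers are counted from the separated molecules and given in electronic energy, in the gas phase, at ωB97M-V/def2-TZVP//B3LYP-D3(BJ)/def2-SVP. The blind forecast that the substituted carbon at nitrogen path would have the lower barrier does not hold: the barrier in electronic energy above the separated molecules at ωB97M-V/def2-TZVP//B3LYP-D3(BJ)/def2-SVP in the gas phase on the substituted carbon at nitrogen path, 2.2 kcal/mol, and that on the substituted carbon at carbon path, 3.1 kcal/mol, are about the same.

I go to the saddle points next. Each transition state holds the reacting atoms in a ring of five and has the carbonyl of the formyl group s-trans to the reacting C3-C9 double bond. The optimised structure has C5-C3 at 2.35 Å and N7-C9 at 2.33 Å at the transition state of the substituted carbon at carbon path. On the rival path I read C5-C9 at 2.29 Å and N7-C3 at 2.63 Å at the transition state of the substituted carbon at nitrogen path. Those are distances, and I will come back to the progress of each bond.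

I settle the barrier question now. The barrier in electronic energy above the separated molecules at ωB97M-V/def2-TZVP//B3LYP-D3(BJ)/def2-SVP in the gas phase of the substituted carbon at carbon path and that of the substituted carbon at nitrogen path lie 0.9 kcal/mol apart, which counts as about the same. The substituted carbon at nitrogen path and the substituted carbon at carbon path lie too close to name a winner.

Now the progress of the new bonds. By bond order is meant the Wiberg bond order in the IAO basis, at B3LYP-D3(BJ)/def2-SVP. The mean share of their change in bond order that the two forming bonds have made at the transition state of the substituted carbon at nitrogen path, 19%, and that at the transition state of the substituted carbon at carbon path, 23%, are about the same.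

Next I ask how evenly the two new bonds share the work on each path. The synchronicity at the transition state of the substituted carbon at nitrogen path, 0.65, is smaller than that at the transition state of the substituted carbon at carbon path, 0.96. I look once more at the pair C5-C3 and N7-C9: N7-C9 and C5-C3 are about equally far along at the transition state of the substituted carbon at carbon path.

Where do the two saddle points stand on their paths? The transition state is early in both paths.

Now the products, the rings themselves. The reaction energy in electronic energy between the separate, relaxed molecules of the two sides at ωB97M-V/def2-TZVP//B3LYP-D3(BJ)/def2-SVP in the gas phase on the substituted carbon at nitrogen path, -65.8 kcal/mol, and that on the substituted carbon at carbon path, -65.1 kcal/mol, are about the same.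

I end with one more pair of barriers. The barrier in electronic energy above the separated molecules at B3LYP-D3(BJ)/def2-SVP in the gas phase on the substituted carbon at carbon path, 0.2 kcal/mol, is higher than that on the substituted carbon at nitrogen path, -2.6 kcal/mol.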